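`C=C/[CH:7]=[CH:1]\[CH:9]=[CH:6]/[CH2:2]c1cccc([N+](=O)[O-])c1>>C=C[CH2:7]/[CH:1]=[CH:9]\[CH:6]=[CH:2]\c1cccc([N+](=O)[O-])c1`

`C=C/[CH:7]=[CH:1]\[CH:9]=[CH:6]/[CH2:2]C1CCC1>>C=C[CH2:7]/[CH:1]=[CH:9]\[CH:6]=[CH:2]\C1CCC1`

The pair shown is made of two reactions of a single class: each time, from left to right as drawn, a [1,5]-sigmatropic hydrogen shift.

The single change between the two structures is the group on C2: a 3-nitrophenyl ring in the 3-nitrophenyl member, a cyclobutyl ring in the cyclobutyl member. On the left-hand side of each reaction stands an open carbon chain. It starts at a vinyl end, carries C7, C1, C9 and C6 in a row, and stops at C2, which holds H2 and one other hydrogen. In this chain C1-C7 and C6-C9 are double bonds. On the right-hand side stands an isomer of that chain, with the former H2 on C7.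

The H2-C7 bond is new on the right-hand side, and the H2-C2 bond is lost. C2-C6 rises to a double bond and C9-C1 rises to a double bond. C6-C9 drops to a single bond and C1-C7 drops to a single bond. These changes are the same in both members.

The changed group is bonded directly to C2 on both sides, through a ring carbon in each member. C2 is an atom whose bonds change: on the left-hand side it is the carbon bearing H2, and on the right-hand side it is one end of the C2-C6 double bond. The group stands four bonds from C7. In the 3-nitrophenyl member, the nitro group stands at the meta position of the benzene ring.

Right-hand side less left-hand side, taken between the reactant and the product, each at its lowest located minimum: that is either member's reaction energy; the structures of reactants and products were optimised once, at B3LYP-D3(BJ)/def2-SVP, and both levels use them; gas phase and electronic energy are common to the four reaction energies; which member has the lower, that is the more negative, reaction energy is said only for differences above 1.0 kcal/mol.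

At B3LYP/def2-SVP, 0.1 kcal/mol is computed as the reaction energy of the 3-nitrophenyl member, 3.7 kcal/mol as that of the cyclobutyl member, so that the 3-nitrophenyl member lies 3.6 kcal/mol lower.

The 3-nitrophenyl member's reaction energy at B3LYP-D3(BJ)/def2-SVP amounts to 0.9 kcal/mol, the cyclobutyl member's to 4.9 kcal/mol; the 3-nitrophenyl member's reaction energy is the lower of the two, by 4.0 kcal/mol.

Run the cyclobutyl member's reaction forwards and the 3-nitrophenyl member's backwards, on paper: the energy of that exchange is the cyclobutyl member's reaction energy less the 3-nitrophenyl member's.

The step from B3LYP/def2-SVP to B3LYP-D3(BJ)/def2-SVP changes the reaction energy of the 3-nitrophenyl member by +0.8 kcal/mol and that of the cyclobutyl member by +1.2 kcal/mol; with its sign, the difference is +3.6 kcal/mol before and +4.0 kcal/mol after the change, 0.4 kcal/mol apart.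

The count for this class covers 243 pairs built from 139 reactions: the median sizes are 0.7 kcal/mol for the shift of a reaction energy and 0.4 kcal/mol for the change of a difference; in eight pairs out of ten the change stays at 1.1 kcal/mol or less; ranking is possible at B3LYP/def2-SVP for 134 pairs: at B3LYP-D3(BJ)/def2-SVP the ranking comes out the same in 117, opposite in 2, too close to call in 15; the pairs counted for the class include this pair.

Given a further pair from this class, the difference at B3LYP/def2-SVP is kept as the estimate at B3LYP-D3(BJ)/def2-SVP, with 1.1 kcal/mol either way covering eight cases out of ten; the ranking is kept in 117 of 134 ranked pairs; a difference changes by 0.4 kcal/mol in the median, a reaction energy on its own shifts by 0.7 kcal/mol: more, though not twice as much; whether either level is right in itself, these counts do not say.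

For this pair the rule is off by 0.4 kcal/mol, a miss within the 1.1 kcal/mol that covers eight pairs in ten; the ranking is the same both times: the 3-nitrophenyl member lies lower at B3LYP/def2-SVP and at B3LYP-D3(BJ)/def2-SVP.

How often such an estimate holds was counted on some computed cases of the class; for further cases it may hold less often.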